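`CC(C)C(C)(C)O[C-:6]=[NH2+:5].[CH4:1]`

Two bonds have to be made and one broken: C6-H1 forms, C6-C1 forms, and C1-H1 breaks. In `CC(C)C(C)(C)O[C-:6]=[NH2+:5]` the carbon C6 carries a formal negative charge, is drawn with a double bond to the positively charged N5, and is joined through oxygen to a tertiary alkyl group. Its partner is methane, `[CH4:1]`, which offers one of its carbon-hydrogen bonds, C1-H1. In the product `CC(C)C(C)(C)O[CH:6]([NH2:5])[CH3:1]` both fragments of that bond, the methyl group and the hydrogen atom, sit on C6, and N5 is drawn as a neutral amino group. As drawn, C6-N5 drops to a single bond. At the saddle point the three atoms C6, C1 and H1 form a ring, while N5 lies outside it, and so does the changing bond C6-N5.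

The saddle point and the minima on both sides of it were optimised at B3LYP-D3(BJ)/def2-SVP in the gas phase; every other level enters as a single point on those geometries. Two questions are open. How high is the barrier for this insertion at the level of the geometries? And what does each of the other three levels give for it?

An energy needs its convention stated beforehand: barriers are counted from the separated molecules; unless something else is named they are given in electronic energy, in the gas phase, at B3LYP-D3(BJ)/def2-SVP. The calculation finds a barrier in electronic energy above the separated molecules at B3LYP-D3(BJ)/def2-SVP in the gas phase that comes to 41.8 kcal/mol. Taking away only the dispersion term from the name of the level leaves a barrier in electronic energy above the separated molecules at B3LYP/def2-SVP//B3LYP-D3(BJ)/def2-SVP in the gas phase that comes to 46.9 kcal/mol. Next in the list of levels stands a barrier in electronic energy above the separated molecules at M06-2X/def2-TZVP//B3LYP-D3(BJ)/def2-SVP in the gas phase that comes to 49.0 kcal/mol. The fourth level yields a barrier in electronic energy above the separated molecules at ωB97M-V/def2-TZVP//B3LYP-D3(BJ)/def2-SVP in the gas phase that comes to 50.3 kcal/mol.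

The shifts against the level of the geometries are taken in the same order of levels. For the level that keeps the basis set, in electronic energy in the gas phase, the change from B3LYP-D3(BJ)/def2-SVP to B3LYP/def2-SVP//B3LYP-D3(BJ)/def2-SVP raises the barrier, counted from the separated molecules, by 5.1 kcal/mol. For the next one, in electronic energy in the gas phase, the change from B3LYP-D3(BJ)/def2-SVP to M06-2X/def2-TZVP//B3LYP-D3(BJ)/def2-SVP raises the barrier, counted from the separated molecules, by 7.2 kcal/mol. Finally, in electronic energy in the gas phase, the change from B3LYP-D3(BJ)/def2-SVP to ωB97M-V/def2-TZVP//B3LYP-D3(BJ)/def2-SVP raises the barrier, counted from the separated molecules, by 8.5 kcal/mol.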